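Start with what sits on the reacting atoms, and keep the step as drawn in front of you: `CC(C)(C)OC[CH2:1][C:6](=O)[N:9]=[N+:7]=[N-:2]>>CC(C)(C)OC[CH2:1][N:9]=[C:6]=O.[N:7]#[N:2]`. On the left, C6 is a carbonyl carbon: it carries a doubly bonded oxygen, the methylene carbon C1 and the nitrogen N9. The step drawn here, read from left to right, is a Curtius rearrangement.

What is the molecule on the left? It is an acyl azide: a carbonyl group whose carbon C6 carries a chain on one side and an azide group on the other. The azide group is a row of three nitrogens, N9, N7 and N2, with a formal plus charge drawn on N7 and a formal minus charge drawn on N2. And the chain? C1 is bonded to C6, and its other carbon neighbour is a second methylene group, which carries the oxygen of a tert-butyl ether. So C1 bears two hydrogens and two carbons, and the ether oxygen stands one carbon away from it. The tert-butyl group, with its three methyl groups, closes the chain at its other end, and none of its bonds changes.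

What do you find on the right? Two molecules. One is an isocyanate, in which N9 stands between C1 and C6, and C6 keeps its oxygen. The other is dinitrogen, made of N7 and N2.

Which bonds have to change to get you from left to right? Compare the two sides atom by atom. One bond forms: C1-N9, the new bond between the methylene carbon and the nitrogen on the carbonyl carbon. Two bonds break. C1-C6 is lost, and the chain leaves the carbonyl carbon. N9-N7 breaks, and N7 and N2 leave as dinitrogen. Two further bonds stay in place and change their order: C6-N9 rises to a double bond, and N7-N2 rises to a triple bond. Now see what stays put: the oxygen remains on C6, and the chain beyond C1 comes across unchanged, ether and all. So the chain changes its partner from C6 to N9, and N9 exchanges N7 for C1.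

Energies are electronic, at B3LYP-D3(BJ)/def2-SVP in the gas phase, counted from the minimum at the reactant end of the path; how far a bond has come means the share made of its change in Wiberg bond order between the path's two ends. 36.1 kcal/mol up to the saddle point, -48.7 kcal/mol from end to end of the path. The saddle point in numbers: C1-N9 2.18 Å (bond order 0.17), C1-C6 1.60 Å (bond order 0.77) and N9-N7 1.83 Å (bond order 0.45). On the mean the three forming and breaking bonds have come 35% of their way at the saddle point; the 165 steps of its class computed alike show a median of 35%, eight of ten between 33% and 36%: this step lies at that median. Cut in two at their median reaction energy, -47.7 kcal/mol, these steps stand so: the more downhill half has its saddle points at a median of 35%, the other half at 35%: within a point of each other: in this class the two halves do not part; this step is of the more downhill half. Three classes computed alike, in the order of their median reaction energies, each with that median and with the median of how far the bonds have come at its saddle points: this step's own class, 165 steps: -47.7 kcal/mol, 35%; 120 steps of the kind a propargyl Claisen-type [3,3]-sigmatropic rearrangement to an allene: -24.9 kcal/mol, 38%; 210 steps of the kind an electrocyclic ring opening of a cyclobutene: -9.5 kcal/mol, 45%. Eight of ten or more of the steps of this step's class keep within 2 points of its median; allow for as much on a next step of the class. With the geometries unchanged, a better level, ωB97M-V/def2-TZVP, gives this step a barrier of 27.6 kcal/mol and a reaction energy of -56.0 kcal/mol. At ωB97M-V/def2-TZVP the median reaction energy for this step's class would be about -56 kcal/mol in place of -47.7 kcal/mol.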